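Start with what sits on the reacting atoms in `[H]/N=[CH:4]\[C:3](=C)[CH:9](O)[O:1]C`. C9 is the hemiacetal carbon: it carries a hydroxyl group, a hydrogen and the methoxy oxygen O1. Its neighbour C3 bears a terminal methylene group and is bonded to C4. C4 is the carbon of the imine, with its nitrogen and one hydrogen. The products are the allenol `C=[C:3]=[CH:9]O` and the methyl formimidate `[H]/N=[CH:4]\[O:1]C`. To get there, the methoxy group has to change carbons. C9-O1 breaks. C4-O1 forms. C3-C4 breaks, which separates the two fragments. C9-C3 rises to a double bond, the second double bond of the allene. The reacting atoms O1, C9, C3 and C4 form a ring of four atoms at the transition state.

What would one expect from the drawing alone? The forecaster reasoned that the hydroxyl lone pair on C9 could carry positive charge, so that stretching C9-O1 should cost comparatively little. It thought that the imine carbon C4 would accept the departing oxygen, with the nitrogen expected to take up the negative charge. The forecaster therefore expected C9-O1 to give way before C4-O1 closes. It pictured the saddle point in the middle of the path, where the oxygen would be shared between its two carbons. The carbon-carbon cleavage was expected to come as a second stage behind that saddle. As to the height, the forecaster argued that a tight four-centre arrangement should be costly, but that the heteroatoms would give some of that cost back.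

Now the computed path, walked from the reactant end. A word on conventions comes at the start: what follows is electronic energy at B3LYP-D3(BJ)/def2-SVP in the gas phase wherever nothing else is named, with each barrier counted from the minimum at the reactant end of the path, and bond orders are Wiberg bond orders in the IAO basis.

The place to stop is the top of the hill, and the thing to look at there is the oxygen between its two carbons, with the carbon-carbon bond beside it: at 52% of the stretch of the path in which the bonds change the electronic energy at B3LYP-D3(BJ)/def2-SVP in the gas phase is 72.2 kcal/mol above the minimum at the reactant end of the path, with C4-O1 at 1.60 Å (bond order 0.64), C3-C4 at 1.59 Å (0.82), C9-O1 at 2.14 Å (0.26). On the location of that point, the blind forecast that the transition state would be central holds: judged by how far the bond changes have come, the transition state is central.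

How high is that for a chemist who wants to use the reaction? The path's own summit corresponds to a barrier of 72.2 kcal/mol in electronic energy above the minimum at the reactant end of the path at B3LYP-D3(BJ)/def2-SVP in the gas phase. A single-point energy on the same geometries yields a barrier of 78.1 kcal/mol in electronic energy above the minimum at the reactant end of the path at ωB97M-V/def2-TZVP//B3LYP-D3(BJ)/def2-SVP in the gas phase. Concerning the height, the blind forecast of 42.0 kcal/mol for the barrier in electronic energy above the minimum at the reactant end of the path at B3LYP-D3(BJ)/def2-SVP in the gas phase was 30.2 kcal/mol too low.

Next comes the question of sequence among the three bonds drawn as made or cut. For the new bond to oxygen and the carbon-carbon bond, along the path C4-O1 changes before C3-C4. Likewise along the path C9-O1 changes before C3-C4. Between the two bonds to O1, the blind forecast that C9-O1 would change before C4-O1 along the path has the numbers leaning in its favour: the bond orders at the transition state put C9-O1 slightly ahead, though not by enough on every measure for a firm call.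

Beyond the summit, the bond to keep an eye on is the link from C3 to C4, the one that still ties the allenol to the formimidate. Close to the product end of the stretch the fragments look like this: at 99% of the stretch of the path in which the bonds change the electronic energy at B3LYP-D3(BJ)/def2-SVP in the gas phase is 50.9 kcal/mol above the minimum at the reactant end of the path, with C4-O1 at 1.38 Å (bond order 0.96), C3-C4 at 2.30 Å (0.11), C9-O1 at 2.61 Å (0.01).

That leaves the overall form of the path. The blind forecast that the path would run in two stages does not hold: the path has a single stage.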